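Read as drawn, the reaction `O=c1o[cH:2][cH:9][cH:3][cH:5]1.CN(C)C(=O)[CH:6]=[CH2:7]>>CN(C)C(=O)[C@H:6]1[C@H:2]2OC(=O)[C@H:5]([CH:3]=[CH:9]2)[CH2:7]1` puts a ring oxygen on C2, the ring carbonyl carbon on C5, a dimethylamide group on C6 and two hydrogens on C7. As drawn, from left to right, this step is a Diels-Alder reaction of a 2-pyrone with an alkene.

The pyrone, `O=c1o[cH:2][cH:9][cH:3][cH:5]1`, is a six-membered ring of five carbons and one oxygen, with an exocyclic carbonyl oxygen on the carbon between the ring oxygen and C5. Its four other ring carbons run as a chain, C2, C9, C3, C5, and each of them bears one hydrogen and no further substituent. C2 is the end of the chain attached to the ring oxygen, and C5 is the end attached to the carbonyl carbon. C9 and C3 stand in the interior of that chain and carry hydrogen alone beyond their chain neighbours. The alkene, `CN(C)C(=O)[CH:6]=[CH2:7]`, has two carbons at its double bond. C6 carries one hydrogen and the carbonyl carbon of the dimethylamide group, and C7 is a methylene end. The nitrogen of that group bears two methyl groups and stands one atom removed from C6.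

Two bonds form. C5-C7 forms between the carbon next to the ring carbonyl and the methylene end, and C2-C6 forms between the carbon on the ring oxygen and the carbon bearing the dimethylamide group. No pair of bonded atoms comes apart. In the pyrone part, C3-C9 rises to a double bond, while C5-C3 drops to a single bond and C9-C2 drops to a single bond. In the alkene part, C7-C6 drops to a single bond. The product is `CN(C)C(=O)[C@H:6]1[C@H:2]2OC(=O)[C@H:5]([CH:3]=[CH:9]2)[CH2:7]1`. In it C2 and C5 are bridgeheads, each with one hydrogen, and three bridges link them: the ring oxygen with the ring carbonyl carbon, C9 with C3, and C6 with C7. C6 still bears the dimethylamide group, and C2, C5 and C6 are drawn as stereocentres.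

At B3LYP-D3(BJ)/def2-SVP in the gas phase: electronic energies, counted from the complex of the two partners; a bond's progress is the share made of its change in Wiberg bond order between the path's two ends. 23.1 kcal/mol is the barrier, -16.7 kcal/mol the reaction energy. The saddle point in numbers: C5-C7 2.13 Å (bond order 0.43) and C2-C6 2.28 Å (bond order 0.33). On the mean the two forming bonds have come 40% of their way at the saddle point; the 181 steps of its class computed alike show a median of 40%, eight of ten between 37% and 43%: this step lies inside that span. Cut in two at their median reaction energy, -14.4 kcal/mol, these steps stand so: the more downhill half has its saddle points at a median of 40%, the other half at 41%: within a point of each other: in this class the two halves do not part; this step is of the more downhill half. Three classes, computed alike and ordered by their median reaction energies, each with that median and, behind it, the median of how far the bonds have come at its saddle points: 47 steps of the kind an oxidation of a sulfoxide to a sulfone by a peracid: -64.1 kcal/mol, 24%; this step's own class, 181 steps: -14.4 kcal/mol, 40%; 155 steps of the kind a 1,3-borotropic shift of an allylboron compound: +4.5 kcal/mol, 54%. On a next step of this step's class allow for 3 points to either side of the class's median: eight of ten or more of its steps lie within that. At the more reliable ωB97M-V/def2-TZVP the median reaction energy for this step's class would be about -21 kcal/mol in place of -14.4 kcal/mol. At ωB97M-V/def2-TZVP the median reaction energy for the oxidation of a sulfoxide to a sulfone by a peracid would be about -78 kcal/mol in place of -64.1 kcal/mol.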